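`F[C:2](=[CH2:8])/[CH:1]=[CH:6]/CCC/[CH:4]=[CH:9]/F`

In this case the substituents can be read directly from the drawing. A fluorine sits on C2, an inner carbon of the conjugated unit that runs from C8 through C2 and C1 to C6, and a second fluorine sits on C9, the outer carbon of the separate double bond C9-C4. The terminal carbon C8 is a methylene end and bears no substituent. C6 and C4 each bear one hydrogen, and a chain of three methylene groups links them. The reaction as drawn is `F[C:2](=[CH2:8])/[CH:1]=[CH:6]/CCC/[CH:4]=[CH:9]/F>>F[C:2]1=[CH:1][C@H:6]2CCC[C@@H:4]2[C@@H:9](F)[CH2:8]1`. The step drawn here, read from left to right, is an intramolecular Diels-Alder reaction.

Two bonds form, C8-C9 and C6-C4. C2-C1 rises to a double bond, while C8-C2, C1-C6 and C9-C4 each drop to a single bond. The drawn product holds a five-membered ring fused to a six-membered ring. Both fluorines stay on C2 and C9. The transition state in question has a trans ring fusion.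

From these structures one would expect a single concerted transition state, with both new bonds partly formed, and a path that runs in one stage. The forecaster reasoned that neither partner was strongly activated, and it expected a central transition state. The forecaster argued that the short tether would pull C6 and C4 toward each other first, so that C6-C4 would close ahead of C8-C9. It expected the fluorine on C9 to resist bond formation, and it thought that C8-C9 would lag. The forecaster reasoned that the unactivated dienophile and the tether would fix the height of the barrier.

In what follows, the level is B3LYP-D3(BJ)/def2-SVP in the gas phase, the energies are given in electronic energy and a barrier is counted from the minimum at the reactant end of the path, unless something else is named. Throughout, bond orders are Wiberg bond orders in the IAO basis.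

Where does the transition state lie along the path? 43% of the stretch of the path in which the bonds change lies before the transition state. The two bonds to read there are C8-C9 and C6-C4: at 43% of the stretch of the path in which the bonds change, the electronic energy at B3LYP-D3(BJ)/def2-SVP in the gas phase is 25.5 kcal/mol above the minimum at the reactant end of the path, with C8-C9 at 2.26 Å (bond order 0.35), C6-C4 at 2.21 Å (0.35). The blind forecast that the transition state would be central does not hold: early or late is judged here by the bond orders: on average the two forming bonds have come 35% of their way at the transition state (early under 40%, late over 60%), which makes it early; the place on the way, in per cent of the stretch, is a second measure.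

Do C8-C9 and C6-C4 change one after the other? The blind forecast that C6-C4 would change before C8-C9 along the path does not hold: along the path C8-C9 and C6-C4 change together. At the transition state, C8-C9 and C6-C4 are about equally far along at the transition state. On the form of the path, the blind forecast that the path would run in one stage holds: along the path the bonds change in one stage.

How high is the barrier? The calculation arrives at a barrier that comes to 29.2 kcal/mol above the minimum at the reactant end of the path, in electronic energy at ωB97M-V/def2-TZVP//B3LYP-D3(BJ)/def2-SVP in the gas phase. Beside it stands a barrier that comes to 25.5 kcal/mol above the minimum at the reactant end of the path, in electronic energy at B3LYP-D3(BJ)/def2-SVP in the gas phase. The blind forecast of 27.0 kcal/mol for the barrier in electronic energy above the minimum at the reactant end of the path at B3LYP-D3(BJ)/def2-SVP in the gas phase came out 1.5 kcal/mol too high, which counts as a hit.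

The same two bonds, C8-C9 and C6-C4, are the ones to read at the next point: at 98% of the stretch of the path in which the bonds change, the electronic energy at B3LYP-D3(BJ)/def2-SVP in the gas phase is 18.6 kcal/mol below the minimum at the reactant end of the path, with C8-C9 at 1.67 Å (bond order 0.93), C6-C4 at 1.67 Å (0.92). The point at 98% of that stretch is not the path's end: its energy stands 18.3 kcal/mol above the minimum at the product end of the path. The calculation gives a -36.9 kcal/mol reaction energy between the minima at the two ends of the path, in electronic energy at B3LYP-D3(BJ)/def2-SVP in the gas phase.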